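`CS(=O)(=O)[N:4]=[N+:1]=[N-:8].COC(=O)[CH:2]=[CH2:3]`

How far does the barrier of this step depend on the level of theory?

Start with the ring of five reacting atoms at the saddle point, N4, N1, N8, C3 and C2, in the reaction as drawn: `CS(=O)(=O)[N:4]=[N+:1]=[N-:8].COC(=O)[CH:2]=[CH2:3]>>COC(=O)[C@H:2]1[N:4](S(C)(=O)=O)[N:1]=[N:8][CH2:3]1`. The step drawn here, read from left to right, is a 1,3-dipolar cycloaddition of an azide to an alkene.

Read the structures from the ends of the azide. N4 carries the methanesulfonyl group, C2 carries the ester group, and C3 is the methylene end of the alkene. The new bonds are N4-C2 and N8-C3. C2-C3 drops to a single bond, and N4-N1 drops to a single bond. The product drawn on the right closes these atoms into one ring, with a double bond between N1 and N8.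

The saddle point and the minima on both sides were optimised at B3LYP-D3(BJ)/def2-SVP, and each further level is a single point on those structures. How high is the barrier there, how large is the reaction energy, and what do the other levels give for each?

The setting, unless another is named: electronic energy, B3LYP-D3(BJ)/def2-SVP, the gas phase, with a barrier measured from the separated molecules. For the optimised structures the calculation arrives at a barrier of 8.6 kcal/mol at B3LYP-D3(BJ)/def2-SVP in the gas phase, in electronic energy, above the separated molecules. The step as a whole comes to a reaction energy of -27.5 kcal/mol at B3LYP-D3(BJ)/def2-SVP in the gas phase, in electronic energy, between the separate, relaxed molecules of the two sides.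

Take the basis set next, which brings a barrier of 7.8 kcal/mol at B3LYP-D3(BJ)/6-31G(d)//B3LYP-D3(BJ)/def2-SVP in the gas phase, in electronic energy, above the separated molecules. Beside it stands a reaction energy of -28.0 kcal/mol at B3LYP-D3(BJ)/6-31G(d)//B3LYP-D3(BJ)/def2-SVP in the gas phase, in electronic energy, between the separate, relaxed molecules of the two sides. Set against B3LYP-D3(BJ)/def2-SVP, B3LYP-D3(BJ)/6-31G(d)//B3LYP-D3(BJ)/def2-SVP moves the barrier, counted from the separated molecules, by 0.8 kcal/mol: the two values count as about the same; both barriers are in electronic energy in the gas phase.

Another level on that basis set gives a barrier of 17.2 kcal/mol at B3LYP/6-31G(d)//B3LYP-D3(BJ)/def2-SVP in the gas phase, in electronic energy, above the separated molecules. Its counterpart for the whole step is a reaction energy of -19.6 kcal/mol at B3LYP/6-31G(d)//B3LYP-D3(BJ)/def2-SVP in the gas phase, in electronic energy, between the separate, relaxed molecules of the two sides. Set against B3LYP-D3(BJ)/def2-SVP, B3LYP/6-31G(d)//B3LYP-D3(BJ)/def2-SVP raises the barrier, counted from the separated molecules, by 8.6 kcal/mol; both barriers are in electronic energy in the gas phase.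

Back on the basis set of the geometry, a second functional gives a barrier of 8.8 kcal/mol at PBE0-D3(BJ)/def2-SVP//B3LYP-D3(BJ)/def2-SVP in the gas phase, in electronic energy, above the separated molecules. With it comes a reaction energy of -35.2 kcal/mol at PBE0-D3(BJ)/def2-SVP//B3LYP-D3(BJ)/def2-SVP in the gas phase, in electronic energy, between the separate, relaxed molecules of the two sides. Set against B3LYP-D3(BJ)/def2-SVP, PBE0-D3(BJ)/def2-SVP//B3LYP-D3(BJ)/def2-SVP moves the barrier, counted from the separated molecules, by 0.2 kcal/mol: the two values count as about the same; both barriers are in electronic energy in the gas phase.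

Another functional on that basis set brings a barrier of 14.1 kcal/mol at ωB97X-D/def2-SVP//B3LYP-D3(BJ)/def2-SVP in the gas phase, in electronic energy, above the separated molecules. For the whole step it gives a reaction energy of -33.7 kcal/mol at ωB97X-D/def2-SVP//B3LYP-D3(BJ)/def2-SVP in the gas phase, in electronic energy, between the separate, relaxed molecules of the two sides. Set against B3LYP-D3(BJ)/def2-SVP, ωB97X-D/def2-SVP//B3LYP-D3(BJ)/def2-SVP raises the barrier, counted from the separated molecules, by 5.5 kcal/mol; both barriers are in electronic energy in the gas phase.

Last comes the level that differs in functional and basis set at once, with a barrier of 17.0 kcal/mol at ωB97M-V/def2-TZVP//B3LYP-D3(BJ)/def2-SVP in the gas phase, in electronic energy, above the separated molecules. The step as a whole stands at a reaction energy of -28.9 kcal/mol at ωB97M-V/def2-TZVP//B3LYP-D3(BJ)/def2-SVP in the gas phase, in electronic energy, between the separate, relaxed molecules of the two sides. Set against B3LYP-D3(BJ)/def2-SVP, ωB97M-V/def2-TZVP//B3LYP-D3(BJ)/def2-SVP raises the barrier, counted from the separated molecules, by 8.4 kcal/mol; both barriers are in electronic energy in the gas phase.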